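What do people mean by "the barrier" of this step, when several numbers can be quoted for one saddle point?

Start with the bonds that change in `C[N:5](C)[C:4][CH2:9]Oc1ccccc1>>C[N:5](C)/[CH:4]=[CH:9]\Oc1ccccc1`: H9-C4 forms and H9-C9 breaks. H9 is drawn on C9 on the left and on C4 on the right. C9 also carries the phenoxy oxygen, and C4 carries N5 of the dimethylamino group. C9-C4 rises to a double bond. As drawn, from left to right, this step is a 1,2-shift of hydrogen in a singlet carbene.

Three questions are open. How high does the saddle point lie above the reactant? Does that height change with the kind of energy we quote? And from which structure do we count it? Let us take them in turn, and fix a convention before any number appears. Energies are given in electronic energy at ωB97M-V/def2-TZVP//B3LYP-D3(BJ)/def2-SVP in the gas phase, unless something else is named, and a barrier is counted from the reactant at its lowest located minimum.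

On that convention the step has a barrier of 28.4 kcal/mol in electronic energy above the reactant at its lowest located minimum at ωB97M-V/def2-TZVP//B3LYP-D3(BJ)/def2-SVP in the gas phase. Keep this as your reference. Each barrier that comes next belongs to the same saddle point.

Now walk through the kinds of energy, one at a time. With zero-point energy included, the step has a barrier of 25.3 kcal/mol in electronic energy with zero-point energy above the reactant at its lowest located minimum at ωB97M-V/def2-TZVP//B3LYP-D3(BJ)/def2-SVP in the gas phase. The next kind is enthalpy, and there the saddle point carries a barrier of 25.4 kcal/mol in enthalpy above the reactant at its lowest located minimum at ωB97M-V/def2-TZVP//B3LYP-D3(BJ)/def2-SVP in the gas phase. Free energy comes after that, and the harmonic treatment brings a barrier of 24.8 kcal/mol in free energy (harmonic, 1 atm) above the reactant at its lowest located minimum at ωB97M-V/def2-TZVP//B3LYP-D3(BJ)/def2-SVP in the gas phase.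

The low modes can also be handled differently. The treatment after Grimme gives each vibration an entropy between that of a harmonic oscillator and that of a free rotor, the softer the vibration the closer to the rotor, while zero-point energy and enthalpy stay harmonic. With that treatment the step has a barrier of 24.9 kcal/mol in free energy (low modes after Grimme, 1 atm) above the reactant at its lowest located minimum at ωB97M-V/def2-TZVP//B3LYP-D3(BJ)/def2-SVP in the gas phase.

One setting remains among the kinds of energy, the standard state. In the harmonic treatment, the other standard state gives a barrier of 24.8 kcal/mol in free energy (harmonic, 1 M) above the reactant at its lowest located minimum at ωB97M-V/def2-TZVP//B3LYP-D3(BJ)/def2-SVP in the gas phase. Under the treatment after Grimme, it gives a barrier of 24.9 kcal/mol in free energy (low modes after Grimme, 1 M) above the reactant at its lowest located minimum at ωB97M-V/def2-TZVP//B3LYP-D3(BJ)/def2-SVP in the gas phase.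

That leaves the starting point of the count. Only one molecule stands on the left of the arrow, so there are no two partners to separate. So far we have counted from the reactant at its lowest located minimum. The path has a starting point of its own, the minimum at its reactant end. From there the same saddle point has a barrier of 25.9 kcal/mol in electronic energy above the minimum at the reactant end of the path at ωB97M-V/def2-TZVP//B3LYP-D3(BJ)/def2-SVP in the gas phase.

Where does the step lead? It ends at `CN(C)/C=C\Oc1ccccc1`. The step has a reaction energy in electronic energy between the minima at the two ends of the path at ωB97M-V/def2-TZVP//B3LYP-D3(BJ)/def2-SVP in the gas phase that comes to -30.0 kcal/mol. The same path has a reaction energy in electronic energy between the minima at the two ends of the path at B3LYP-D3(BJ)/def2-SVP in the gas phase that comes to -33.2 kcal/mol.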